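The bonds to be made in `COC(=O)c1cccc([C:9]#[N+:8][S-:6])c1.C[CH:5]=[CH2:4]>>COC(=O)c1cccc([C:9]2=[N:8][S:6][C@H:5](C)[CH2:4]2)c1` are C9-C4 and S6-C5, and no bond breaks outright as drawn: the two others that change, C9-N8 and C4-C5, each keep their atoms joined. As drawn, from left to right, this step is a 1,3-dipolar cycloaddition of a nitrile sulfide to an alkene.

One partner is a nitrile sulfide, a chain of C9, N8 and S6 with a triple bond between C9 and N8, a formal positive charge on N8 and a formal negative charge on S6. S6 has N8 as its sole neighbour. C9 carries a benzene ring as its sole substituent, and that ring has a methyl ester group at the meta position relative to C9. No bond of the benzene ring or the ester group stands among those that change.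

The other partner is propene. Its double bond joins C4, a terminal methylene carbon with two hydrogens, to C5, which bears one hydrogen and the methyl group.

The ends of the chain pair with the ends of this double bond in the way drawn: C9-C4 forms at the methylene end, and S6-C5 forms at the methyl-bearing carbon. C9-N8 drops to a double bond, and C4-C5 drops to a single bond. N8 gains no new neighbour.

The product has a new five-membered ring of C9, N8, S6, C5 and C4, with sulfur and nitrogen adjacent and no formal charges. C9 now bears the aryl ring, N8 and C4; S6 bears N8 and C5; C5 bears the methyl group, one hydrogen, S6 and C4, and is drawn as a stereocentre of defined configuration.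

On geometries from B3LYP-D3(BJ)/def2-SVP throughout: electronic energies in the gas phase, with barriers from the separated molecules. This step's barrier is 10.6 kcal/mol at M06-2X/def2-TZVP and 9.4 kcal/mol at ωB97M-V/def2-TZVP: it moves by -1.2 kcal/mol. The 453 steps of its class computed alike show -1.4 kcal/mol in the median for that change, eight of ten between -2.0 kcal/mol and -0.9 kcal/mol: this step lies inside that span. The barrier at M06-2X/def2-TZVP with the class's median added came within 0.6 kcal/mol of the barrier at ωB97M-V/def2-TZVP in eight of ten or more of these steps: allow for as much on a next step of the class. For this step the sum is 9.2 kcal/mol and the barrier at ωB97M-V/def2-TZVP 9.4 kcal/mol: 0.2 kcal/mol apart, within the allowance.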